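`[CH:9](CN(c1cc(Cl)cc[c:3]1)C(N1N=C(N(C(Nc2cc(ccc2)Cl)=O)N=C1C)C)=O)=[CH2:1]`

How close does C3 come to C9 at the transition state of the step below, and what does the step cost?

The step as drawn is `[CH:9](CN(c1cc(Cl)cc[c:3]1)C(N1N=C(N(C(Nc2cc(ccc2)Cl)=O)N=C1C)C)=O)=[CH2:1]>>N1(C(Nc2cc(Cl)ccc2)=O)C(C)=NN(C(=N1)C)C(=O)N1C[C@@H:9]([c:3]2c1cc(Cl)cc2)[CH2:1]`.

In kind, the step is an attack of an aryl radical on an allyl group that makes a five-membered ring.

Begin with the left side. C3 is the ring carbon that carries the unpaired electron, and it sits next to the ring carbon bonded to nitrogen. The chlorine on that ring stands para to C3. The same nitrogen bears the allyl group, through its methylene carbon, and a carbonyl group that links it to a six-membered ring of four nitrogens and two carbons. That ring bears two methyl groups and a second carbonyl group, which leads through nitrogen to another chlorophenyl ring.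

In the allyl group, C9 is the inner alkene carbon and C1 the terminal methylene. Comparing the two sides, C9-C3 forms and C1-C9 turns into a single bond. No drawn bond breaks. In the product, the unpaired electron sits on C1.

How long is the forming bond at the transition state, and how much has C1-C9 stretched there? The optimised structures give a C1-C9 length of 1.32 Å at the reactant end. For the bond being made, the computation yields C9-C3 of length 2.33 Å in the transition state, beside C1-C9 measuring 1.34 Å at the saddle. The new ring then shows a C9-C3 separation of 1.52 Å at the path's end, with a C1-C9 distance of 1.48 Å at the product end.

For the energies, the measure is gas-phase electronic energy, from the path's first minimum. The neural network potential OrbMol v2 gave the geometries and energies.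

How large is the barrier, and where does the step finish? The computed answer to the first part is a 2.1 kcal/mol barrier. The step as a whole carries a reaction energy that comes to -36.2 kcal/mol between the two end minima. The path started from a single initial conformer. The potential approximates ωB97M-V in def2-TZVPD.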